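Groups at the reacting atoms come first, read straight off the drawing: `C/[N+:5]([CH2-:8])=[CH:7]/[C:9](C)=O.COC[C:1]#[C:4]C>>COC[C:1]1=[C:4](C)[C@H:7]([C:9](C)=O)[N:5](C)[CH2:8]1`. As drawn, from left to right, this step is a 1,3-dipolar cycloaddition of an azomethine ylide to an alkyne. In the ylide, C8 is a methylene end with a formal minus charge, bonded to N5. N5 has a formal plus charge, a methyl group and a double bond to C7. C7 has one hydrogen and an acetyl group, attached through its carbonyl carbon C9. In the alkyne, C1 has a methoxymethyl group and C4 a methyl group, with the triple bond C4-C1 between them. Two bonds form: C7-C4 joins the acetyl-bearing end of the ylide to the methyl-bearing alkyne carbon, and C8-C1 joins the methylene end to the carbon with the methoxymethyl group. The product has a five-membered ring of N5, C8, C1, C4 and C7. C4-C1 is a double bond there. N5 is neutral in the product, with single bonds to C7, C8 and its methyl group. C7 is a stereocentre as drawn. Barriers are told in electronic energy, at B3LYP-D3(BJ)/def2-SVP; the structures are the gas-phase ones throughout, and a solvent model is laid on them in single-point calculations; the zero of every barrier is the separated molecules. This step has a barrier of 3.2 kcal/mol in the gas phase and one of 5.7 kcal/mol in a conductor-like polarizable continuum model of acetonitrile: the change of medium shifts the barrier by +2.5 kcal/mol. With 208 steps of this class counted, the barrier shifts by a median of +2.6 kcal/mol, in eight of ten steps by +1.9 kcal/mol to +3.3 kcal/mol; this step is one of the counted; it lies within that span. Should a further step of the class come up, its barrier in the gas phase plus 2.6 kcal/mol stands for the one in the conductor-like model of acetonitrile; the margin on that is 0.7 kcal/mol (so far does the span reach from its median); the margin takes up the spread of the shift: how near a continuum model comes to a real solvent is another matter. Worked through for this step, 3.2 kcal/mol plus 2.6 kcal/mol equals 5.8 kcal/mol; in the conductor-like model of acetonitrile the calculation finds 5.7 kcal/mol; the gap, 0.1 kcal/mol, lies inside the margin; the barrier in the gas phase, left as it is, lies 2.5 kcal/mol from the value computed in the conductor-like model of acetonitrile.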